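The bonds to be broken in `C[C:4]1(C)[N:9]=[N:7][C:8](C#N)(C#N)[S:2]1>>C[C:4](C)=[S+:2][C-:8](C#N)C#N.[N:9]#[N:7]` are C4-N9 and N7-C8. Each of them ties a nitrogen atom of the ring to a ring carbon. The reactant is a five-membered ring built from S2, C4, N9, N7 and C8, with two methyl groups on C4, two cyano groups on C8 and a double bond between N9 and N7. Once both bonds are gone, N9 and N7 leave as dinitrogen, drawn with a triple bond, while S2 stays bonded to C4 and C8. C4-S2 rises to a double bond, S2 bears a formal positive charge and C8 a formal negative one. The step drawn here, read from left to right, is a loss of dinitrogen from a 2,5-dihydro-1,3,4-thiadiazole to a reactive thiocarbonyl ylide, which goes on to a thiirane in the Barton-Kellogg olefination.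

The saddle point and the minima on both sides were optimised at B3LYP-D3(BJ)/def2-SVP, and every other level named here is a single point on those geometries. How high is the saddle point on the way from the ring to the open product? And how far does that number differ from level to level? Barriers are counted from the reactant at its lowest located minimum; unless something else is named they are given in electronic energy, in the gas phase, at B3LYP-D3(BJ)/def2-SVP.

The series of levels opens with B3LYP-D3(BJ)/def2-TZVP, a change of basis set alone. On these geometries, going from B3LYP-D3(BJ)/def2-SVP to B3LYP-D3(BJ)/def2-TZVP//B3LYP-D3(BJ)/def2-SVP, in electronic energy in the gas phase, lowers the barrier, counted from the reactant at its lowest located minimum, by 3.5 kcal/mol. Next stand M06-2X/6-31G(d) and M06-2X/def2-TZVP. For the first of this pair, going from B3LYP-D3(BJ)/def2-SVP to M06-2X/6-31G(d)//B3LYP-D3(BJ)/def2-SVP, in electronic energy in the gas phase, raises the barrier, counted from the reactant at its lowest located minimum, by 6.9 kcal/mol. For the second, going from B3LYP-D3(BJ)/def2-SVP to M06-2X/def2-TZVP//B3LYP-D3(BJ)/def2-SVP, in electronic energy in the gas phase, raises the barrier, counted from the reactant at its lowest located minimum, by 3.3 kcal/mol. The series closes with PBE0-D3(BJ)/def2-SVP, which keeps the basis set of the starting level. Here, going from B3LYP-D3(BJ)/def2-SVP to PBE0-D3(BJ)/def2-SVP//B3LYP-D3(BJ)/def2-SVP, in electronic energy in the gas phase, raises the barrier, counted from the reactant at its lowest located minimum, by 4.8 kcal/mol.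

For the barriers themselves, the barrier in electronic energy above the reactant at its lowest located minimum in the gas phase, always with the saddle point and the minima on both sides as optimised at B3LYP-D3(BJ)/def2-SVP, comes to 9.4 kcal/mol at B3LYP-D3(BJ)/def2-SVP, 5.9 kcal/mol at B3LYP-D3(BJ)/def2-TZVP, 16.3 kcal/mol at M06-2X/6-31G(d), 12.7 kcal/mol at M06-2X/def2-TZVP and 14.2 kcal/mol at PBE0-D3(BJ)/def2-SVP.

What separates the two ends of the step? The starting entry is a -15.2 kcal/mol reaction energy in electronic energy between the separate, relaxed molecules of the two sides at B3LYP-D3(BJ)/def2-SVP in the gas phase. On the same minima, the next two entries are a -24.1 kcal/mol reaction energy in electronic energy between the separate, relaxed molecules of the two sides at B3LYP-D3(BJ)/def2-TZVP//B3LYP-D3(BJ)/def2-SVP in the gas phase and a -9.9 kcal/mol reaction energy in electronic energy between the separate, relaxed molecules of the two sides at M06-2X/6-31G(d)//B3LYP-D3(BJ)/def2-SVP in the gas phase. The closing two entries are a -21.1 kcal/mol reaction energy in electronic energy between the separate, relaxed molecules of the two sides at M06-2X/def2-TZVP//B3LYP-D3(BJ)/def2-SVP in the gas phase and a -9.2 kcal/mol reaction energy in electronic energy between the separate, relaxed molecules of the two sides at PBE0-D3(BJ)/def2-SVP//B3LYP-D3(BJ)/def2-SVP in the gas phase.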